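`[H]/N=[C:3](/[O:7][CH3:8])[NH:2]N`

C8-N2 has to be made and C8-O7 and N2-C3 have to be broken in `[H]/N=[C:3](/[O:7][CH3:8])[NH:2]N>>N[NH:2][CH3:8].N=[C:3]=[O:7]`: what does this step do to its atoms, and how far does its barrier depend on the kind of calculation? The bonds that change in this step: a carbon-nitrogen bond forms, a carbon-nitrogen bond breaks, a carbon-oxygen bond breaks and a carbon-oxygen single bond becomes a double bond; the members of its class, steps that start from one molecule, drawn from two public data sets and recomputed here, share this pattern. Membership goes by the changing bonds and by which of them share an atom, not by what else the molecule bears; the largest member has 10 non-hydrogen atoms. The reactant is one open-chain molecule built around C3. That carbon carries three groups: an imino group, whose nitrogen bears one hydrogen and is double-bonded to C3; the oxygen O7, which bears the methyl carbon C8; and the nitrogen N2, which bears one hydrogen and an amino group. As drawn, C8 and N2 are linked through O7 and C3, with no bond between them. C8-O7 breaks and C8-N2 forms, which hands the methyl group from oxygen to nitrogen. N2-C3 breaks, which parts the molecule in two, and C3-O7 rises to a double bond. At the saddle point the reacting atoms C3, O7, C8 and N2 form a ring of four atoms. One product is methylhydrazine, in which N2 now bears the methyl group. The other is isocyanic acid, in which C3 bears two double bonds, one to O7 and one to the imino nitrogen. Gas phase, electronic energies, barriers from the minimum at the reactant end of the path; the geometries come from B3LYP-D3(BJ)/def2-SVP. Between M06-2X/def2-TZVP and ωB97M-V/def2-TZVP this step's barrier moves by -4.2 kcal/mol: from 81.5 kcal/mol to 77.3 kcal/mol. That move has a median of -2.5 kcal/mol in its class (128 steps computed alike) and runs from -3.8 kcal/mol to -1.5 kcal/mol in eight of ten: this step lies under the lower end of that span. The barrier at ωB97M-V/def2-TZVP of a next step computed alike is estimated by its barrier at M06-2X/def2-TZVP with the class's median added, give or take 1.3 kcal/mol: eight of ten or more of the counted steps lay inside. 4.2 kcal/mol is this step's miss with nothing added, 1.7 kcal/mol its miss with the median added (81.5 kcal/mol gives 79.0 kcal/mol, against 77.3 kcal/mol at ωB97M-V/def2-TZVP); the second is outside the allowance. This step is one of the 128 steps counted.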